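As drawn in `CC[C:8](=[CH2:6])[N-:9][N+:2]#[C:4]C>>CC[C:8]1=[N:9][N:2]=[C:4](C)[CH2:6]1`, an ethyl group sits on C8, a methyl group sits on C4, and C6 is a methylene end bearing two hydrogens. The step drawn here, read from left to right, is a 1,5-electrocyclisation of an N-vinyl nitrile imine. The reactant `[CH2:6]=[C:8](CC)[N-:9][N+:2]#[C:4]C` is built on an open chain that runs C6, C8, N9, N2, C4, with C6 and C4 at its two ends. C6 is doubly bonded to C8, and C8 carries the ethyl group as well as its bond to N9. N9 bears a formal negative charge and has two neighbours, C8 and N2. N2 bears a formal positive charge and is triply bonded to C4. C4 carries the methyl group as its one substituent. The two formal charges cancel, and the reactant is neutral overall. No hydrogen stands on C8, C4 or either nitrogen, and none changes place in this step. C4-C6 is the one bond that forms, and it joins the two ends of the chain. C8-C6 drops to a single bond. N9-C8 rises to a double bond. C4-N2 goes from the triple bond of the reactant to a double bond. The link between N9 and N2 is drawn as a single bond on both sides of the arrow. No bond breaks and no atom leaves, so reactant and product are isomers. The product `CC[C:8]1=[N:9][N:2]=[C:4](C)[CH2:6]1` is neutral and has a new five-membered ring that holds both nitrogens, with the methylene carbon C6 now standing between C8 and C4. Electronic energies in the gas phase, barriers from the reactant at its lowest located minimum; both levels on geometries from B3LYP-D3(BJ)/def2-SVP. -3.3 kcal/mol: by so much this step's barrier moves from B3LYP-D3(BJ)/def2-SVP, 17.8 kcal/mol, to ωB97M-V/def2-TZVP, 14.5 kcal/mol. Of its class 99 steps are computed alike: for them that move has a median of -3.3 kcal/mol, and eight of ten lie between -4.6 kcal/mol and -2.9 kcal/mol: this step lies inside that span. What to allow for on a next step of this class computed alike: 1.3 kcal/mol around the barrier at B3LYP-D3(BJ)/def2-SVP with the class's median added, as in eight of ten or more of these steps. For this step the sum is 14.5 kcal/mol and the barrier at ωB97M-V/def2-TZVP 14.5 kcal/mol: 0.0 kcal/mol apart, within the allowance; taken as it is, the barrier at B3LYP-D3(BJ)/def2-SVP misses that at ωB97M-V/def2-TZVP by 3.3 kcal/mol; this step is one of the 99 steps counted.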